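All the forecaster could see was two drawn molecules, the list of bonds that change, the level and the medium; it saw no number from the calculation. The reaction as drawn is `O=C[C:4]#[N+:5][S-:7].CO[C:9]1=[CH:8]CCCC1=O>>CO[C@:9]12C(=O)CCC[C@H:8]1[C:4](C=O)=[N:5][S:7]2`.

As drawn, from left to right, this step is a 1,3-dipolar cycloaddition of a nitrile sulfide to an alkene.

Partner A is `O=C[C:4]#[N+:5][S-:7]`, which bears C4, N5 and S7, and partner B is `CO[C:9]1=[CH:8]CCCC1=O`, which bears C8 and C9. Partner B is a six-membered ring with a methoxy group on C9 and a ketone on the ring carbon next to C9, while C8 carries one hydrogen. Partner A has a formyl group on C4. In this step C4-C8 and S7-C9 form, C4-N5 drops from a triple to a double bond, and C8-C9 drops to a single bond. The product carries a new five-membered ring fused to the six-membered one.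

Which end goes to which? The forecaster reasoned that the formyl group would make C4 the electrophilic end of the dipole. It reasoned that the methoxy group would feed electron density toward C8, and that C8 would pair with C4 as the more nucleophilic alkene carbon. The forecaster thought that S7 would close onto C9, and that C9 could stabilise developing positive character there.

What lengths would the new bonds have at the transition state? The forecaster expected them to differ. It reasoned that a large atom like sulfur would make long bonds, and that S7-C9 should be the longer of the two.

Where on the path would the saddle point lie, and how high? The forecaster judged the dipole to be a high-energy species and the ring closure to be strongly exergonic, and it concluded that the transition state should lie early. It reasoned that the free energy would carry an entropic penalty for bringing two molecules together, and that this penalty should weigh on the barrier.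

The calculation now takes these questions one at a time. The optimised saddle point has a single imaginary frequency of 248i cm-1, and the path runs in one stage.

Take the carbon-carbon contact. The product has C4-C8 at 1.51 Å at the product end of the path. The saddle point has C4-C8 at 2.27 Å at the transition state. The forecast of 2.15 Å for C4-C8 was 0.12 Å too short, which counts as a hit.

The sulfur-carbon contact is the next question. The product has S7-C9 at 1.92 Å at the product end of the path. The saddle point has S7-C9 at 3.28 Å at the transition state. The forecast of 2.55 Å for S7-C9 was 0.73 Å too short.

How far have the bonds come by then? Bond orders are Wiberg bond orders in the IAO basis and charges are IAO charges, at B3LYP-D3(BJ)/def2-SVP. The bond order of C4-C8 at the transition state, 0.22, is larger than that of S7-C9, 0.07. The bonds already present in the partners stand at a C4-N5 bond order of 2.13 at the transition state and a C8-C9 bond order of 1.53. C4-C8 has made 22% of its change in bond order, and S7-C9 has made 8% of its change in bond order. Of the stretching of the two forming bonds in the imaginary mode, C4-C8 makes up 90%. Along the path S7-C9 lags behind C4-C8. The two forming bonds have made 15% of their change in bond order on average at the transition state, with a synchronicity of 0.53 at the transition state. The blind forecast that the transition state would be early holds: the saddle point is early.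

That leaves the energy. Unless something else is named, an energy here is a free energy (low modes after Grimme, 1 atm) at ωB97M-V/def2-TZVP on geometries from B3LYP-D3(BJ)/def2-SVP in the gas phase, and a barrier is counted from the separated molecules.

What does it cost to bend each partner into its saddle-point shape? The electronic distortion energy of partner B at B3LYP-D3(BJ)/def2-SVP in the gas phase, 3.9 kcal/mol, is smaller than that of partner A, 7.8 kcal/mol. Between the two bent partners the calculation has an electronic interaction energy of -16.1 kcal/mol between the two distorted partners at the transition state at B3LYP-D3(BJ)/def2-SVP in the gas phase.

Which pair of frontier orbitals faces each other across the narrower gap? Partner B has the HOMO of partner B at -6.4 eV at B3LYP-D3(BJ)/def2-SVP, and partner A has the LUMO of partner A at -3.1 eV at B3LYP-D3(BJ)/def2-SVP. The gap from the HOMO of partner A to the LUMO of partner B at B3LYP-D3(BJ)/def2-SVP, 5.3 eV, is larger than the gap from the HOMO of partner B to the LUMO of partner A at B3LYP-D3(BJ)/def2-SVP, 3.3 eV.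

For the step as a whole the calculation gives a reaction energy of -37.0 kcal/mol in free energy (low modes after Grimme, 1 atm) between the separate, relaxed molecules of the two sides at ωB97M-V/def2-TZVP//B3LYP-D3(BJ)/def2-SVP in the gas phase.

And the climb to the saddle point? With the saddle point and the minima on both sides kept as optimised at B3LYP-D3(BJ)/def2-SVP, the barrier in free energy (low modes after Grimme, 1 atm) above the separated molecules in the gas phase comes to 9.6 kcal/mol at B3LYP-D3(BJ)/def2-SVP, 10.3 kcal/mol at B3LYP-D3(BJ)/6-31G(d), 17.2 kcal/mol at ωB97X-D/6-311+G(d,p), 18.7 kcal/mol at ωB97X-D/def2-TZVP and 16.9 kcal/mol at ωB97M-V/def2-TZVP. The blind forecast of 20.0 kcal/mol for the barrier in free energy (low modes after Grimme, 1 atm) above the separated molecules at ωB97M-V/def2-TZVP//B3LYP-D3(BJ)/def2-SVP in the gas phase was 3.1 kcal/mol too high.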